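The bonds to name in `Cn1nc(-c2[c:7]c(OC[CH:1]=[CH2:6])ncc2)c(c1)-c1ccc2/C(CCc2c1)=N/O>>c1(-c2cc3c(/C(=N/O)CC3)cc2)cn(nc1-c1ccnc2OC[CH:1][CH2:6][c:7]12)C` are C6-C7 and C6-C1. C6-C7 forms. C6-C1 becomes single. Nothing is drawn as breaking.

As drawn, the step is a six-membered ring closure by an aryl radical on an allyl group.

What sits on and beside the reacting atoms? C7 is a carbon of the pyridine ring and carries the unpaired electron in the reactant. One ring neighbour of C7 bears the oxygen of the allyl group, and the other bears the pyrazole ring. C6 is the terminal methylene of the allyl group. C1 is its inner carbon, joined through another methylene to that oxygen.

Which carbon of the double bond does C7 bond to? The drawn product answers: C6, and the unpaired electron stands on C1. The new ring of the product has six members.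

How far apart are the two carbons at the transition state, and what has become of the double bond there? The calculation puts the two carbons at a C6-C7 distance of 2.31 Å in the transition state, against a C6-C7 distance of 1.51 Å at the path's product end. For the neighbouring bond, the optimised structures have C6-C1 measuring 1.32 Å at the path's start, a C6-C1 distance of 1.35 Å at the saddle and a C6-C1 distance of 1.48 Å in the path's last minimum.

How high is the barrier, and where does the step finish? For the energies, barriers count from the path's first minimum, in gas-phase electronic energy. The source of the geometries and energies is OrbMol v2, which is a neural network potential. This ring closure has a 7.3 kcal/mol barrier. The calculation also assigns it a reaction energy that comes to -36.1 kcal/mol between the two end minima. The path was traced from one initial conformer. The potential approximates ωB97M-V with def2-TZVPD.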